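`C[C@:5]12[N:7]=[N:1][C@H:9]([N:3]=[N:8]1)[C:10](C)=[C:2]2CO>>C[c:5]1[n:7][n:1][cH:9][c:10](C)[c:2]1CO.[N:3]#[N:8]`

`C[C@@:5]12[N:7]=[N:1][C@@H:9]([N:3]=[N:8]1)[C:10](C)=[C:2]2C(F)(F)F>>C[c:5]1[n:7][n:1][cH:9][c:10](C)[c:2]1C(F)(F)F.[N:3]#[N:8]`

Taken from left to right as drawn, the one reaction is a retro-Diels-Alder loss of dinitrogen from the bicyclic adduct of an azine and an alkyne and so is the other.

One change only: the hydroxymethyl group of the hydroxymethyl member is a trifluoromethyl group in the trifluoromethyl member. Left-hand side, both members: one bicyclic molecule with bridgeheads C5, carrying a methyl group, and C9, carrying a hydrogen. Three two-atom bridges link them: N1 and N7, N3 and N8, C2 and C10, each drawn with a double bond. Right-hand side, both members: two molecules, a six-membered ring with two neighbouring nitrogens, plus dinitrogen. Two bonds break: C5-N8 and N3-C9. The dinitrogen is N3 and N8, and N8-N3 rises to a triple bond. The ring is made of C5, N7, N1, C9, C10 and C2. C5-N7, C5-C2, C9-N1 and C9-C10, single on the left, gain double-bond character. N1-N7, double on the left, is a ring bond on the right. No atoms that are unbonded on the left end up bonded on the right. The changed group sits on C2 on both sides. C2 is an end of neither broken bond, but it is the direct neighbour of C5, which carries C5-N8, and it is one end of C5-C2.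

Two reaction energies within 1.0 kcal/mol of each other are too close to call; otherwise the more negative one is named as the lower; the reaction energies compared are electronic ones, from the single level B3LYP-D3(BJ)/def2-SVP; either member's reaction energy is a difference between the separate, relaxed molecules of the two sides: right-hand side less left-hand side; structures are not part of the comparison: reactants and products are the gas-phase ones in both media.

The hydroxymethyl member has a reaction energy of -57.3 kcal/mol in the gas phase, the trifluoromethyl member one of -56.7 kcal/mol, 0.6 kcal/mol from each other: no lower member is named.

Taken in a conductor-like polarizable continuum model of acetonitrile, the reaction energy is -58.9 kcal/mol in the hydroxymethyl member's case and -57.8 kcal/mol in the trifluoromethyl member's; the hydroxymethyl member's reaction energy is the lower of the two, by 1.1 kcal/mol.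

On paper, the trifluoromethyl member's reaction forwards and the hydroxymethyl member's backwards add up to an exchange, whose energy is the trifluoromethyl member's reaction energy less the hydroxymethyl member's.

The step from the gas phase to the conductor-like model of acetonitrile changes the reaction energy of the hydroxymethyl member by -1.6 kcal/mol and that of the trifluoromethyl member by -1.1 kcal/mol; the difference reads +0.6 kcal/mol in the gas phase and +1.1 kcal/mol in the conductor-like model of acetonitrile and so changes by 0.5 kcal/mol.

In this class, where 48 pairs of 35 reactions are counted, signs aside, the median is 1.8 kcal/mol for a reaction energy's shift and 0.2 kcal/mol for a difference's change, and 0.5 kcal/mol bounds the change in eight pairs out of ten; ranking is possible in the gas phase for 26 pairs: in the conductor-like model of acetonitrile the ranking comes out the same in 25, opposite in none, too close to call in 1; this pair was itself counted.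

On a further pair from this class, the difference in the conductor-like model of acetonitrile can be put equal to the one in the gas phase, a rule that is off by 0.5 kcal/mol or less eight times out of ten; of the 26 ranked pairs the ranking survives in 25; for a single reaction energy the median shift is 1.8 kcal/mol, two times the difference's 0.2 kcal/mol or more; whether the continuum model is right in itself, these counts do not say.

This pair's own difference changes by 0.5 kcal/mol between the two settings, within the rule's 0.5 kcal/mol; no ranking can be given in the gas phase; in the conductor-like model of acetonitrile the hydroxymethyl member is the lower.

How often such an estimate holds was counted on some computed cases of the class; for further cases it may hold less often.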